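A: The problem as it is set. Take the step `C[O:6][C:1](C)(C)[C:7](N)=[C:4]=N>>[H]/N=[C:4](\[O:6]C)[C:7](N)=[C:1](C)C`, in which a methoxy group leaves one carbon and arrives on another within a single molecule. On the convention: unless something else is named, an energy here is an electronic energy at B3LYP-D3/TZVP in the gas phase, and a barrier is counted from the reactant as the data set optimised it on its own. The RGD1 data set gives the energies, at B3LYP-D3/TZVP; ours, on the set's geometries, are the bond orders and charges, at B3LYP-D3(BJ)/def2-SVP; the set assigned the saddle point to this reaction with a trained classifier, and it reports no path followed from it at a DFT level. The data set lists this step in the opposite direction: the side told here as the reactant is the one that it lists as the product, and the barrier told here is counted from the data set's own energies of the saddle point and of that side. Wanted are two things: how high is the barrier, and where between reactant and product does the transition state stand?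

B: Begin with the drawing. Which atoms are involved?

A: In the reactant O6 is bonded to C1, a carbon that also carries two methyl groups and C7. C7 bears the amino group and is double-bonded to C4, and C4 is double-bonded to a terminal nitrogen. In the product O6 sits on C4. C1-O6 breaks and C4-O6 forms. C7-C1 rises to a double bond, and C4-C7 drops to a single bond. The double bond from C4 to nitrogen is drawn on both sides.

B: What ring do the reacting atoms make?

A: C1, C7, C4 and O6, a ring of four atoms, with the oxygen between the two carbons.

B: What would somebody say about the barrier from the structures alone?

A: A forecaster who saw no number reasoned that a shift of this kind through so small a ring should be electronically costly. It reasoned that the oxygen could put a lone pair into the new bond, which should ease the cost. The forecaster pictured positive character growing on C1 and negative character on O6. It thought that such charge separation would go unscreened without a solvent, so that the barrier should stay high despite a product expected to be lower in energy.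

B: And the answer for the height?

A: The calculation gives a 46.2 kcal/mol barrier in electronic energy at B3LYP-D3/TZVP in the gas phase (above the reactant as the data set optimised it on its own). On the barrier: the blind forecast of 36.0 kcal/mol for the barrier in electronic energy at B3LYP-D3/TZVP in the gas phase (above the reactant as the data set optimised it on its own) lies 10.2 kcal/mol under the calculated value.

B: What of the two sides against each other?

A: The calculation gives a -22.5 kcal/mol reaction energy in electronic energy at B3LYP-D3/TZVP in the gas phase (between the molecules of the two sides, each as the data set optimised it on its own). For the way back it gives a 68.7 kcal/mol reverse barrier in electronic energy at B3LYP-D3/TZVP in the gas phase (above the product as the data set optimised it on its own).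

B: Now the geometry. What was said beforehand about the two distances to oxygen?

A: The forecaster argued that the small ring should keep both distances stretched and close to each other. It expected the new bond to be the shorter one, since it judged C4 to be a good place for the oxygen to attack.

B: And the saddle point itself?

A: On the breaking bond: the blind forecast of 2.05 Å for C1-O6 at the transition state is 0.10 Å longer than the calculated value and counts as a hit. On the forming bond: the forecast of 1.95 Å for C4-O6 is 0.14 Å longer than the calculated value and counts as a hit. Set side by side, C4-O6 at the transition state, 1.81 Å, is shorter than C1-O6, 1.95 Å.

B: Lengths alone do not place a transition state. How far has each bond changed?

A: A word on the measure: charges are IAO charges and bond orders are Wiberg bond orders in the IAO basis, at B3LYP-D3(BJ)/def2-SVP on the data set's geometries. The saddle point shows C1-O6 with a bond order of 0.43 at the transition state and C4-O6 with a bond order of 0.47. As shares of the change between reactant and product: C1-O6 has made 54% of its change in bond order, and C4-O6 has made 44% of its change in bond order.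

B: And the carbon skeleton of the ring?

A: There the calculation gives C7-C1 with a bond order of 1.18 and C4-C7 with a bond order of 1.39.

B: The forecaster spoke of charge on oxygen and on C1. What does the calculation put on those atoms?

A: It gives O6 with a charge of -0.42 e, beside C1 with a charge of 0.24 e and C4 with a charge of 0.27 e.

B: Then the second thing asked, the position.

A: Over the two bonds to oxygen, the two forming and breaking bonds have made 49% of their change in bond order on average. On the position: the saddle point is central.

The answer: a barrier of 46.2 kcal/mol in electronic energy at B3LYP-D3/TZVP in the gas phase (above the reactant as the data set optimised it on its own); a central transition state.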